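`COC(=O)[C:2](C#N)=[N+:5]=[N-:3].C[CH:7]=[CH2:9]`

The forecaster reasoned that the cyano group and the ester group on C2 would leave the three-atom unit C2, N5, N3 short of electrons. It pictured an empty frontier orbital lying low in energy, with its weight expected on C2, though that placing is probably mistaken, since in such a diazo compound the orbital lies mainly on the nitrogens. The filled pi orbital of the alkene was expected to be largest at the unsubstituted end, C9.

From this the forecaster inferred that the contact between C2 and C9 would carry the main interaction. The bond C2-C9 should therefore be the tighter of the two at the saddle point. The forecaster thought that N3-C7 would stay distinctly longer, and it reasoned that the methyl group on C7 would add some resistance on that side.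

On the position of the saddle point the forecaster argued that the two reactants should suit each other. It expected a large release of free energy, since two pi bonds would be traded for two sigma bonds. A transition state close to the reactants, with long partial bonds, was what it expected, and the climb out of the encounter complex should then be moderate.

Who is who? In the names used from here on, partner A is `COC(=O)[C:2](C#N)=[N+:5]=[N-:3]`, which bears C2, N3 and N5, and partner B is `[CH2:9]=[CH:7]C`, which bears C7 and C9. As drawn, C2-C9 forms and N3-C7 forms, and a five-membered ring closes that holds C2, N5, N3, C7 and C9.

What does the saddle point look like on the carbon side? The optimised structure has a C2-C9 distance of 2.24 Å at the transition state. For this contact, the forecast of 2.22 Å for C2-C9 is 0.02 Å shorter than the calculated value and counts as a hit.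

And on the nitrogen side? There the same structure shows an N3-C7 distance of 2.11 Å. The forecast of 2.50 Å for N3-C7 is 0.39 Å longer than the calculated value. The guess that C2-C9 would be the tighter of the two contacts did not hold, since N3-C7 is the shorter.

How far has the bonding come at these distances? A word on definitions is needed: the charges are IAO charges and the bond orders are of Wiberg's kind, in the IAO basis, at B3LYP-D3(BJ)/def2-SVP. By that measure C2-C9 stands at 34% of its change in bond order at the transition state, and N3-C7 stands at 39% of its change in bond order. The calculation also finds that at the transition state, N3-C7 and C2-C9 are about equally far along. For the pair as a whole, the two forming bonds have made 37% of their change in bond order on average at the transition state. On the place of the saddle point along the path, the blind forecast that the transition state would be early holds: the transition state is early.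

Which way does charge move between the two molecules? In the computed charges, partner B has given up 0.08 e of charge at the transition state. The orbital energies can be set beside this: the gap from the HOMO of partner A to the LUMO of partner B at B3LYP-D3(BJ)/def2-SVP, 7.9 eV, is larger than the gap from the HOMO of partner B to the LUMO of partner A at B3LYP-D3(BJ)/def2-SVP, 4.1 eV.

What does it cost to reach this geometry? Energies need a convention before they are quoted: the level is ωB97M-V/def2-TZVP//B3LYP-D3(BJ)/def2-SVP in the gas phase and the energies are given in free energy (harmonic, 1 atm), unless something else is named; a barrier is counted from the complex of the two partners. Splitting the electronic climb into its parts, the 26.5 kcal/mol of electronic energy to distort partner A, the 8.2 kcal/mol of electronic energy to distort partner B and the electronic interaction energy of -19.6 kcal/mol between them add up to the barrier of 15.1 kcal/mol in electronic energy above the separated molecules at B3LYP-D3(BJ)/def2-SVP in the gas phase.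

How high is the climb in free energy? From the complex the path leads over a barrier of 28.8 kcal/mol in free energy (harmonic, 1 atm) above the complex of the two partners at ωB97M-V/def2-TZVP//B3LYP-D3(BJ)/def2-SVP in the gas phase. Against that figure, the blind forecast of 19.0 kcal/mol for the barrier in free energy (harmonic, 1 atm) above the complex of the two partners at ωB97M-V/def2-TZVP//B3LYP-D3(BJ)/def2-SVP in the gas phase lies 9.8 kcal/mol under the calculated value.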